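`c1ccc([C:3]#[C:8][CH2:4][O:6][CH:7]=[CH2:9])cc1`

Bonds to make and break: C9-C3 is new and O6-C4 is gone, in `c1ccc([C:3]#[C:8][CH2:4][O:6][CH:7]=[CH2:9])cc1>>c1ccc([C:3]([CH2:9][CH:7]=[O:6])=[C:8]=[CH2:4])cc1`. As drawn, from left to right, this step is a propargyl Claisen-type [3,3]-sigmatropic rearrangement to an allene.

Reactant: a neutral open-chain ether. O6 links a propargyl side to a vinyl side. On the propargyl side, O6 is bonded to the methylene carbon C4, C4 to C8, and C8 to C3 by a triple bond. On the vinyl side, O6 is bonded to C7, which carries one hydrogen and a double bond to the terminal methylene carbon C9. The chain C3, C8, C4, O6, C7, C9 counts six atoms, with C3 and C9 at its ends. The phenyl ring sits on C3, and it is the one substituent on these six atoms beyond hydrogen.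

Product: an aldehyde and an allene in one open-chain molecule. C7-O6 rises to a double bond, with C7 as the aldehyde carbon and O6 as the carbonyl oxygen. C9-C7 drops to a single bond, and C9 is now a methylene carbon between C7 and C3. C4-C8 rises to a double bond and C8-C3 drops to a double bond. C3, C8 and C4 are the allene, with C4 as its terminal methylene carbon.

The energies are electronic, in the gas phase; only the level of the energy changes: the geometries are those of B3LYP-D3(BJ)/def2-SVP; each reaction energy is taken between the reactant and the product, each at its lowest located minimum. This step's reaction energy reads -16.9 kcal/mol at M06-2X/def2-TZVP and -20.2 kcal/mol at ωB97M-V/def2-TZVP, a shift of -3.3 kcal/mol. Among the 197 steps counted for this class, the shift has its median at -3.1 kcal/mol; -3.8 kcal/mol to -2.7 kcal/mol holds eight of ten; this step, one of those counted, lies inside that span. For a further step of this class, the reaction energy at ωB97M-V/def2-TZVP is estimated as the one at M06-2X/def2-TZVP less 3.1 kcal/mol, allowing 0.7 kcal/mol, as far as that span reaches from the median; the margin tells how well the one level can stand in for the other in this class, not how accurate either is. For this step the rule yields -16.9 kcal/mol less 3.1 kcal/mol, that is -20.0 kcal/mol, against -20.2 kcal/mol at ωB97M-V/def2-TZVP, 0.2 kcal/mol away, inside the margin.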